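Which groups sit on or next to the reacting atoms? The reactant `CS[C:5]([O:4][CH2:7][C:9](c1ccccn1)=[CH2:8])=[S:3]` is a xanthate: C5 bears a methylthio group besides S3 and O4, and O4 bears the methylene carbon C7. C7 is bonded to C9, which carries a pyridine ring through the ring carbon next to the nitrogen and ends in the terminal methylene carbon C8.

What stands at the other end of the step? The product `CS[C:5](=[O:4])[S:3][CH2:8][C:9](c1ccccn1)=[CH2:7]` is a dithiocarbonate with a carbonyl group at C5, and its sulfur S3 bears the methylene carbon C8; C9, with its pyridine ring, ends in C7 as the terminal methylene carbon.

The step drawn here, read from left to right, is a [3,3] rearrangement of an O-allylic thiono compound to the S-allylic thiolo compound, drawn as one step.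

Which bonds change between the labelled atoms? S3-C8 forms and O4-C7 breaks. C5-O4 rises to a double bond and S3-C5 drops to a single bond; C7-C9 rises to a double bond and C9-C8 drops to a single bond.

What shape do the reacting atoms take at the saddle point? They form a ring of six atoms, a boat.

Barriers are heights above the reactant at its lowest located minimum; nothing was optimised in a solvent model: the gas-phase geometries are kept, and the energy in such a model is computed on them as they are; the level is B3LYP-D3(BJ)/def2-SVP throughout, and the kind of energy is electronic.

For this step the calculation gives a barrier of 22.0 kcal/mol in the gas phase and of 21.6 kcal/mol in a conductor-like polarizable continuum model of toluene; the shift with the change of medium is -0.4 kcal/mol.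

With 367 steps of this class counted, the median of the shifts is -0.9 kcal/mol, and -1.3 kcal/mol to -0.3 kcal/mol is the span of eight in ten; this step is one of the counted; it lies within that span.

Where a further step of this class comes in, to get the barrier in the conductor-like model of toluene, take 0.9 kcal/mol off the one in the gas phase; the margin that goes with the estimate is 0.6 kcal/mol, the farthest that the span runs from its median; the margin takes up the spread of the shift: how near a continuum model comes to a real solvent is another matter; at 0.6 kcal/mol the margin is over half of the median's 0.9 kcal/mol: the rule says which way the barrier shifts rather than how far.

With this step's own numbers the rule reads 22.0 kcal/mol less 0.9 kcal/mol, or 21.1 kcal/mol; computed in the conductor-like model of toluene, the barrier is 21.6 kcal/mol, so that 0.5 kcal/mol lies between the two, inside the margin; had nothing been taken off, only 0.4 kcal/mol would lie between the two: this step is served better without the rule.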